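`Clc1ccc([CH:4]=[N+:2]=[N-:7])cc1.N#C[C:3]#[C:9]C#N`

Five atoms carry the whole change: C4, N2 and N7 of `[N-:7]=[N+:2]=[CH:4]c1ccc(Cl)cc1`, and the two alkyne carbons C3 and C9 of `N#C[C:3]#[C:9]C#N`. At the saddle point these reacting atoms form a ring of five. In the diazo compound, C4 bears the chlorophenyl group and a hydrogen and is joined to N2, which holds the formal positive charge; the terminal N7 holds the negative one. In the alkyne, C3 and C9 each bear a cyano group, so the two ends of this partner are alike as drawn. Written with labels, the step is `Clc1ccc([CH:4]=[N+:2]=[N-:7])cc1.N#C[C:3]#[C:9]C#N>>N#C[C:3]1=[C:9](C#N)[N:7]=[N:2][C@@H:4]1c1ccc(Cl)cc1`. Two bonds form, C4-C3 and N7-C9. The bond C4-N2 drops to a single bond, and C3-C9, drawn triple in the alkyne, is a double bond in `N#C[C:9]1=[C:3](C#N)[C@@H:4](c2ccc(Cl)cc2)[N:2]=[N:7]1`. Both formal charges are gone in the product, and C4 has become a stereocentre with four different neighbours.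

How high is the saddle point above the two free molecules, and how does that number depend on the level at which it is evaluated? A convention is needed for the energies: what follows is electronic energy at B3LYP-D3(BJ)/def2-SVP in the gas phase wherever nothing else is named, with each barrier counted from the separated molecules. The saddle point and the minima on both sides were optimised at that level, and every other level is a single point on those geometries. The optimisation level itself yields a barrier in electronic energy above the separated molecules at B3LYP-D3(BJ)/def2-SVP in the gas phase that comes to 5.4 kcal/mol, and the cycloaddition ends with a -44.6 kcal/mol reaction energy in electronic energy between the separate, relaxed molecules of the two sides at B3LYP-D3(BJ)/def2-SVP in the gas phase.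

What does the triple-zeta basis give with the same functional? On those geometries the calculation returns a barrier in electronic energy above the separated molecules at B3LYP-D3(BJ)/def2-TZVP//B3LYP-D3(BJ)/def2-SVP in the gas phase that comes to 6.6 kcal/mol; going from B3LYP-D3(BJ)/def2-SVP to B3LYP-D3(BJ)/def2-TZVP//B3LYP-D3(BJ)/def2-SVP, in electronic energy in the gas phase, raises the barrier, counted from the separated molecules, by 1.2 kcal/mol. Its counterpart for the whole step is a -41.5 kcal/mol reaction energy in electronic energy between the separate, relaxed molecules of the two sides at B3LYP-D3(BJ)/def2-TZVP//B3LYP-D3(BJ)/def2-SVP in the gas phase.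

Next in the series stands a barrier in electronic energy above the separated molecules at PBE0-D3(BJ)/def2-TZVP//B3LYP-D3(BJ)/def2-SVP in the gas phase that comes to 5.0 kcal/mol. Here going from B3LYP-D3(BJ)/def2-SVP to PBE0-D3(BJ)/def2-TZVP//B3LYP-D3(BJ)/def2-SVP, in electronic energy in the gas phase, moves the barrier, counted from the separated molecules, by 0.4 kcal/mol, which counts as about the same.

Two levels remain, sharing a functional and differing in basis set. One of them has a barrier in electronic energy above the separated molecules at M06-2X/6-311+G(d,p)//B3LYP-D3(BJ)/def2-SVP in the gas phase that comes to 7.2 kcal/mol, and going from B3LYP-D3(BJ)/def2-SVP to M06-2X/6-311+G(d,p)//B3LYP-D3(BJ)/def2-SVP, in electronic energy in the gas phase, raises the barrier, counted from the separated molecules, by 1.8 kcal/mol. The other has a barrier in electronic energy above the separated molecules at M06-2X/def2-TZVP//B3LYP-D3(BJ)/def2-SVP in the gas phase that comes to 9.1 kcal/mol. For this pair of levels, going from B3LYP-D3(BJ)/def2-SVP to M06-2X/def2-TZVP//B3LYP-D3(BJ)/def2-SVP, in electronic energy in the gas phase, raises the barrier, counted from the separated molecules, by 3.7 kcal/mol. Outside that comparison, ωB97M-V/def2-TZVP, which benchmarks usually find more accurate, gives this step a reaction energy of -53.3 kcal/mol on the same geometries.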